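`COC(=O)[N-:5][N+:9](C)=[CH2:7].CC(C)[C:3]#[CH:4]>>COC(=O)[N:5]1[N:9](C)[CH2:7][C:3](C(C)C)=[CH:4]1`

`COC(=O)[N-:5][N+:9](C)=[CH2:7].Fc1ccc([C:3]#[CH:4])cc1>>COC(=O)[N:5]1[N:9](C)[CH2:7][C:3](c2ccc(F)cc2)=[CH:4]1`

The two reactions shown share their class: either one, taken from left to right as drawn, is a 1,3-dipolar cycloaddition of an azomethine imine to an alkyne.

The single change between the two reactions is the group on C3: the isopropyl member carries an isopropyl group there, the 4-fluorophenyl member a 4-fluorophenyl group. On the left-hand side of each reaction stand two separate molecules. One is the azomethine imine, in which N5, with a methoxycarbonyl group and a formal negative charge, is bonded to N9, which has a methyl group, a formal positive charge and a double bond to the methylene carbon C7. The other is a terminal alkyne, with the triple bond C3-C4 and a hydrogen on C4. On the right-hand side of each reaction stands one molecule, a five-membered ring of N5, N9, C7, C3 and C4, with no formal charges. It has two bonds that the left-hand side lacks: C7-C3 and N5-C4. No connection between atoms is gone; C7-N9 drops to a single bond, and C3-C4, a triple bond on the left-hand side, is a double bond on the right-hand side. The changed group sits directly on C3, itself one of the atoms whose bonds change: on the left-hand side on an alkyne carbon, on the right-hand side on the ring carbon bonded to C7 and doubly bonded to C4. The fluorine of the 4-fluorophenyl member stands at the benzene ring position opposite the carbon bonded to C3.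

A reaction energy is, for both members, the difference between the separate, relaxed molecules of the two sides, left-hand side subtracted from right-hand side; the four numbers rest on the structures optimised at B3LYP-D3(BJ)/def2-SVP; the reaction energies compared are electronic ones, for the gas phase; lower means more negative or less positive, and a lower member is named only where the two differ by more than 1.0 kcal/mol. The isopropyl member's reaction energy at B3LYP-D3(BJ)/def2-SVP amounts to -67.9 kcal/mol, the 4-fluorophenyl member's to -69.4 kcal/mol; the 4-fluorophenyl member's reaction energy is the lower of the two, by 1.5 kcal/mol. For the reaction energy at B3LYP-D3(BJ)/def2-TZVP the calculation returns -58.8 kcal/mol for the isopropyl member and -60.4 kcal/mol for the 4-fluorophenyl member, so that the 4-fluorophenyl member lies 1.6 kcal/mol lower. The 4-fluorophenyl member's reaction energy less the isopropyl member's equals the energy of an exchange on paper, in which the 4-fluorophenyl member's reaction runs forwards and the isopropyl member's backwards. From B3LYP-D3(BJ)/def2-SVP to B3LYP-D3(BJ)/def2-TZVP, +9.1 kcal/mol is the shift of the isopropyl member's reaction energy and +9.0 kcal/mol that of the 4-fluorophenyl member's; the difference between the two changes by 0.1 kcal/mol, from -1.5 kcal/mol to -1.6 kcal/mol. The count for this class covers 263 pairs built from 257 reactions: a reaction energy shifts by 9.1 kcal/mol in the median, a difference by 0.4 kcal/mol (sizes only); eight in ten differences change by 0.8 kcal/mol at most; for the 197 pairs that can be ranked at B3LYP-D3(BJ)/def2-SVP, the ranking at B3LYP-D3(BJ)/def2-TZVP is the same in 189, reversed in none and too close to call in 8; this pair was itself counted for the class. On a further pair from this class, the difference at B3LYP-D3(BJ)/def2-TZVP can be put equal to the one at B3LYP-D3(BJ)/def2-SVP, a rule that is off by 0.8 kcal/mol or less eight times out of ten; of the 197 ranked pairs the ranking survives in 189; one reaction energy alone shifts by 9.1 kcal/mol in the median, at least double the 0.4 kcal/mol of a difference; the accuracy of either level is not what these counts test. This pair: a change of 0.1 kcal/mol in the difference, within the 0.8 kcal/mol that covers eight pairs in ten; and the 4-fluorophenyl member keeps the lower reaction energy from B3LYP-D3(BJ)/def2-SVP to B3LYP-D3(BJ)/def2-TZVP.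

How often such an estimate holds was counted on some computed cases of the class; for further cases it may hold less often.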